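`[N-:9]=[N+:6]=[O:3].O=C(Oc1ccccc1)[CH:1]=[CH2:7]`

The ring to keep in view runs through C1, C7, O3, N6 and N9, and the step as drawn is `[N-:9]=[N+:6]=[O:3].O=C(Oc1ccccc1)[CH:1]=[CH2:7]>>O=C(Oc1ccccc1)[C@H:1]1[N:9]=[N:6][O:3][CH2:7]1`.

The step drawn here, read from left to right, is a 1,3-dipolar cycloaddition of nitrous oxide to an alkene.

Left side, two molecules. One is nitrous oxide, `[N-:9]=[N+:6]=[O:3]`, a three-atom chain with N6 in the middle, double-bonded to N9 at one end and O3 at the other; N6 carries the formal plus charge and N9 the formal minus. The other is phenyl acrylate, `[CH2:7]=[CH:1]C(=O)Oc1ccccc1`, whose reacting double bond is C7-C1. The ester group sits on C1, and C7 is the methylene end.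

Right side, one molecule: `O=C(Oc1ccccc1)[C@@H:1]1[CH2:7][O:3][N:6]=[N:9]1`, a five-membered ring with no formal charges left on N6 or N9. Two bonds form. O3-C7 joins the oxygen end of the chain to the methylene end, and N9-C1 joins the nitrogen end to the carbon with the ester group. O3-N6 drops to a single bond, and so does C7-C1. The ester group now hangs off the ring at C1, which is a stereocentre in the product, drawn as one configuration. At the transition state the reacting atoms form a ring of five atoms, and the shape is s-cis: the carbonyl oxygen on C1 lies on the same side of its bond to C1 as C7-C1.

In this class two molecules become one; the two reaction energies told here are taken between the separate, relaxed molecules of the two sides, as the product side's energy less the reactant side's; a single level serves throughout, B3LYP-D3(BJ)/def2-SVP in the gas phase, for geometries and harmonic frequencies too.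

For this step the calculation gives a reaction energy of -2.7 kcal/mol in electronic energy and of 0.3 kcal/mol with zero-point energy: its correction is +3.0 kcal/mol.

The correction is a change in zero-point energy, the energy that every vibration keeps even at absolute zero: where two molecules join, part of their translation and rotation turns into new vibrations, which add to the product side's zero-point energy.

Over 22,029 computed steps of every class in which two molecules become one (up to 28 non-hydrogen atoms), around a median of +4.5 kcal/mol, four in five of the corrections lie from +3.4 kcal/mol to +5.6 kcal/mol; a step of an unknown class can go by this: add 4.5 kcal/mol to its electronic reaction energy, give or take 1.1 kcal/mol. That count is mostly of cycloadditions, though, and a whole class of any kind can lie outside its margin.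

Within the class, over 152 counted steps, the correction has its median at +3.0 kcal/mol; +2.5 kcal/mol to +3.4 kcal/mol holds four of five; the step told here stands inside that range.

The reaction energy with zero-point energy of a further step of this class is estimated by its electronic reaction energy plus 3.0 kcal/mol, the margin being 0.5 kcal/mol (how far that range reaches from its median); what the margin covers is the correction's spread, not the error of a reaction energy.

The coarser rule, worked on this step, gives 1.8 kcal/mol where the calculation has 0.3 kcal/mol: 1.5 kcal/mol apart, outside the coarser rule's margin of 1.1 kcal/mol.

The class's rule on this step: -2.7 kcal/mol plus 3.0 kcal/mol gives 0.3 kcal/mol, which is the computed value to the tenth; here the class's rule comes nearer. On the same geometries ωB97M-V/def2-TZVP gives this step an electronic reaction energy of -8.4 kcal/mol. With zero-point energy that makes -5.4 kcal/mol, so the sign there depends on the level.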